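Look at the two molecules as drawn, `O=[C:4]=[CH:7]Cl` and `C[C:5](F)=[C:9]=O`, and start with what sits on the reacting atoms. In the molecule on the left, C7 carries a chlorine and a hydrogen. It is doubly bonded to C4, the carbon of a carbonyl group. In the molecule on the right, C5 carries a methyl group and a fluorine. It is doubly bonded to C9, again the carbon of a carbonyl group. So each molecule brings one substituted end carbon and one carbonyl carbon.

As drawn, from left to right, this step is a [2+2] cycloaddition of two ketenes to a cyclobutane-1,3-dione.

What has to happen in the bonds? The product `C[C@:5]1(F)[C:9](=O)[C@H:7](Cl)[C:4]1=O` has a ring of four atoms. Going round it you meet C5, C4, C7 and C9, so the two carbonyl carbons stand opposite each other. Two bonds form, C7-C9 and C4-C5. C7-C4 drops to a single bond, and so does C5-C9.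

What would you expect from these structures alone? The forecaster reasoned that each ketene would act once as nucleophile through its end carbon and once as electrophile through its carbonyl carbon. It judged that the two new bonds would form at different times. The forecaster expected a path in two stages, with the second bond closing in a later stage. Which bond should lead? The forecaster argued that the methyl group and the fluorine would make C5 the more electron-rich end, which is probably mistaken, since fluorine pulls electron density from its own carbon more strongly than chlorine does. It reasoned that the chlorine would leave C4 quite electrophilic. So C4-C5 should change first and C7-C9 should close afterwards. The forecaster expected the transition state near the middle of the path. The forecaster reasoned that the two ketenes would lose much of their conjugation before either bond formed. It expected a barrier that would pay for this loss.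

Now walk the path from the reactant end. Two conventions come along with you. Energies are given in electronic energy at B3LYP-D3(BJ)/def2-SVP in the gas phase, unless something else is named, and a barrier is counted from the complex of the two partners. The bond orders are of Wiberg's kind, in the IAO basis and the charges are IAO charges.

Your eye stays on two atom pairs, C7 with C9 and C4 with C5. Where do they stand at the opening point of the stretch? At 1% of the stretch of the path in which the bonds change the electronic energy at B3LYP-D3(BJ)/def2-SVP in the gas phase is 2.9 kcal/mol above the complex of the two partners, with C7-C9 at 2.44 Å (bond order 0.11), C4-C5 at 3.11 Å (0.01).

Next, where on the path is the top of the climb? The transition state comes at 22% of the stretch of the path in which the bonds change. The blind forecast that the transition state would be central does not hold: judged by how far the bond changes have come, the transition state is early.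

How high is that top? The climb comes out as an 8.4 kcal/mol barrier in electronic energy above the complex of the two partners at B3LYP-D3(BJ)/def2-SVP in the gas phase. Next to it stands an 11.4 kcal/mol barrier in electronic energy above the complex of the two partners at ωB97M-V/def2-TZVP//B3LYP-D3(BJ)/def2-SVP in the gas phase. For the energy of the top, the blind forecast of 24.0 kcal/mol for the barrier in electronic energy above the complex of the two partners at B3LYP-D3(BJ)/def2-SVP in the gas phase came out 15.6 kcal/mol too high.

Do the two new bonds change together, or one after the other? At the transition state, C7-C9 is further along than C4-C5. Now take each bond on its own. C7-C9 is half changed at 19% of the stretch of the path in which the bonds change. C4-C5 is half changed at 70% of that stretch. The blind forecast that C4-C5 would change before C7-C9 along the path does not hold: along the path C7-C9 changes before C4-C5.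

And what of the path as a whole? The forecast that the path would run in two stages does not hold: the path runs in one stage.

One more stop remains, with the same two atom pairs in view. What do their distances and bond orders show there? At 25% of the stretch of the path in which the bonds change the electronic energy at B3LYP-D3(BJ)/def2-SVP in the gas phase is 8.4 kcal/mol above the complex of the two partners, with C7-C9 at 1.71 Å (bond order 0.64), C4-C5 at 2.89 Å (0.11). The point at 25% of that stretch is not the path's end: its energy stands 42.7 kcal/mol above the minimum at the product end of the path. The calculation gives a reaction energy in electronic energy between the minima at the two ends of the path at B3LYP-D3(BJ)/def2-SVP in the gas phase that comes to -34.3 kcal/mol.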